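`C[c:5]1[n:6][n:8](-c2ccc([N+](=O)[O-])cc2)[c:7](=O)[o:3]1>>C[C:5]#[N+:6][N-:8]c1ccc([N+](=O)[O-])cc1.O=[C:7]=[O:3]`

`C[Si](C)(C)C[n:8]1[n:6][c:5](C)[o:3][c:7]1=O>>C[Si](C)(C)C[N-:8][N+:6]#[C:5]C.O=[C:7]=[O:3]`

Each of the two reactions drawn here, read from left to right, is a loss of carbon dioxide from a 1,3,4-oxadiazol-2(3H)-one to a nitrile imine.

Both starting molecules hold the same five-membered ring. Going round it, C5 carries a methyl group and is joined to N6 and O3; N6 is joined to N8; N8 carries the group that varies and is joined to C7; C7 is the carbonyl carbon and is joined to O3.

The bond changes are the same in the 4-nitrophenyl member and the (trimethylsilyl)methyl member. C5-O3 breaks and N8-C7 breaks: two ring bonds break and none forms. C7-O3 rises to a double bond, and C5-N6, drawn double in the ring, is drawn triple in the product.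

The one group that is changed stands on N8, an end of the breaking bond N8-C7. In the 4-nitrophenyl member, N8 carries a benzene ring through one of its carbons, with a nitro group at the para position. In the (trimethylsilyl)methyl member, N8 carries a methylene carbon, and that carbon carries a silicon atom with three methyl groups.

Each reaction gives two molecules. One is carbon dioxide, made of C7, its carbonyl oxygen and O3. The other is the nitrile imine, an open chain of C5, N6 and N8, with the methyl group on C5 and the varied group on N8. It has a formal plus charge on N6 and a formal minus charge on N8.

Which barrier is the lower is said only for gaps over 1.0 kcal/mol; all barriers here come from one level, B3LYP-D3(BJ)/def2-SVP, in the gas phase; no structure is optimised anew for the other kind of energy: geometries and harmonic frequencies are those of B3LYP-D3(BJ)/def2-SVP; the two barriers have one kind of zero: the reactant at its lowest located minimum; a free energy here means 298.15 K and an ideal gas at 1 atm for every molecule.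

In electronic energy one finds a barrier of 52.9 kcal/mol for the 4-nitrophenyl member and of 55.0 kcal/mol for the (trimethylsilyl)methyl member: the 4-nitrophenyl member has the lower one, by 2.1 kcal/mol.

In free energy the barrier is 47.4 kcal/mol for the 4-nitrophenyl member and 50.6 kcal/mol for the (trimethylsilyl)methyl member; between the two lies a gap of 3.2 kcal/mol, the 4-nitrophenyl member being the lower.

The 4-nitrophenyl member's barrier moves by -5.5 kcal/mol from electronic energy to free energy, the (trimethylsilyl)methyl member's by -4.4 kcal/mol: the gap (the (trimethylsilyl)methyl member's barrier less the 4-nitrophenyl member's) goes from +2.1 kcal/mol to +3.2 kcal/mol and so moves by 1.1 kcal/mol.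

Among 86 counted pairs that 41 reactions of the class form, by size, the median move is 5.6 kcal/mol for a barrier and 0.5 kcal/mol for a gap, and eight gaps of ten move by 1.2 kcal/mol or less; counted over the 29 pairs whose gap is called in electronic energy: the same order in free energy in 28, the other order in none, too close to call in 1; this pair is among those counted.

Where a further pair of the class comes in, the gap in electronic energy carries over to free energy as it is, within 1.2 kcal/mol in eight cases of ten; a barrier by itself moves by 5.6 kcal/mol in the median, at least twice as far as a gap (0.5 kcal/mol); the 1.2 kcal/mol comes from the spread of the gaps' moves and holds nothing of the error of the harmonic treatment.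

For this pair the gap's move is 1.1 kcal/mol: within the 1.2 kcal/mol of eight in ten; the pair's order holds: the 4-nitrophenyl member has the lower barrier in electronic energy and in free energy.

How often such an estimate holds was counted on some computed cases of the class; for further cases it may hold less often.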